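Bonds to make and break in `CC(C)/[CH:6]=[S+:4]/[O-:2].Clc1cccc([CH:8]=[CH2:5])c1>>CC(C)[C@H:6]1[S:4][O:2][CH2:5][C@H:8]1c1cccc(Cl)c1`: C6-C8 and O2-C5 are the new bonds, C6-S4 drops to a single bond, C8-C5 drops to a single bond, and no bond breaks outright.

Now the atoms, partner by partner. One partner has an isopropyl group on C6, and C6 is double-bonded to S4. S4 carries a plus charge and is singly bonded to O2, which carries a minus charge. That partner offers a chain of three atoms, with carbon at one end and oxygen at the other. The other partner is a chlorostyrene: a benzene ring with chlorine meta to a vinyl group. C8 is the vinyl carbon attached to the benzene ring, and C5 is the methylene end.

Three atoms plus two atoms gives a ring of five atoms in the product, running C6, S4, O2, C5, C8 and back to C6. The connections are fixed by the drawing: C6 joins C8, the carbon bearing the chlorophenyl group, and O2 joins C5, the methylene end. The isopropyl and chlorophenyl groups therefore stand on adjacent ring carbons, and C5 lies between O2 and C8.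

S4 keeps its two neighbours, C6 and O2, and the product is drawn with no formal charges. S4-O2 is drawn as a single bond on both sides of the arrow. No hydrogen moves. In the product C6 and C8 each carry four different substituents, and both are drawn as defined stereocentres.

In the calculation the transition state is endo, its reacting atoms forming a ring of five atoms. How high is the barrier to this ring closure?

Energies are electronic, at B3LYP-D3(BJ)/def2-SVP; the barrier is counted from the complex of the two partners; each number in a solvent rests on single points at the gas-phase geometries and is set against the gas phase; 0.5 kcal/mol or less counts as about the same.

For this ring closure the calculation gives a barrier of 17.5 kcal/mol in the gas phase.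

The conductor-like model raises the barrier by 0.3 kcal/mol in acetonitrile and raises it by 0.1 kcal/mol in toluene: both count as about the same as in the gas phase.

SMD lowers the barrier by 0.5 kcal/mol in acetonitrile and lowers it by 0.4 kcal/mol in toluene: both count as about the same as in the gas phase.

For acetonitrile SMD leaves the barrier 0.8 kcal/mol below the conductor-like model's, the larger of the two gaps between the models.

By charge is meant the IAO charge.

The labelled atoms are C6, S4 and O2 of the three-atom chain and C8 and C5 of the vinyl group; at them C6-C8 and O2-C5 are the new bonds, C6-S4 drops to a single bond, and C8-C5 drops to a single bond.

Signs aside, the labelled atoms bear 0.51 e less charge at the transition state than at the reactant end of the path.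

In every 100 steps computed alike whose labelled atoms bear over 0.10 e less charge, signs aside, at the transition state, acetonitrile in the conductor-like model lowers the barrier in 31, raises it in 34 and leaves it about the same in 35: this step belongs to the 35 with about the same barrier; in SMD acetonitrile leaves this step's barrier about the same.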